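What can be said about the barrier of this rearrangement before anything is computed for the molecule itself? The structures come first. The reactant `Nc1cc(O)c[nH]1`, written with labels as `N[c:8]1[nH][cH:1][c:4](O)[cH:3]1`, is a single five-membered ring made of one nitrogen and four carbons. C8 carries an amino group and C4 a hydroxy group, while C1 and C3 are ring carbons that bear hydrogen. The ring nitrogen is bonded to both C8 and C1. In the product `N[C@:8]12N[C@H:1]1[C:4](O)=[CH:3]2` the same atoms are found in a bicyclic frame. C8-C1 forms, so the nitrogen, C8 and C1 now close a three-membered ring, and C8, C1, C4 and C3 make up a four-membered ring joined to it along the new bond. In the product drawing the one remaining carbon-carbon double bond lies between C4 and C3. Nothing leaves the molecule, and the two substituents stay where they were.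

To which group of reactions does such a step belong, and what do its members share? The members of the class share this much: C8-C1 forms, and C4-C1 and C4-C3 and C8-C3 change their bond order, from one reactant molecule, in the RGD1 data set, computed anew at B3LYP-D3(BJ)/def2-SVP. Nothing else is shared by rule. The numbers of the class are counted over the 37 reactions of this class from the RGD1 data set that we have computed anew, each with a path of our own that joins its two ends.

A word on conventions is needed here: barriers are counted from the minimum at the reactant end of the path; unless something else is named they are given in electronic energy, in the gas phase, at ωB97M-V/def2-TZVP//B3LYP-D3(BJ)/def2-SVP. How close does a statistic of this sort come when it is tried on the reactions it was built from? That test yields a mean absolute error of 6.6 kcal/mol for the card's own estimate of the barrier in electronic energy (the median of the other members), each member left out in turn.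

Where does the anchor itself lie? The collected calculations give a median barrier of the class of 84.2 kcal/mol in electronic energy above the minimum at the reactant end of the path. The spread around it is marked by a 10th-percentile barrier of the class of 80.1 kcal/mol and by a 90th-percentile barrier of the class of 96.4 kcal/mol. The other end of the path is described by a median reaction energy of the class of 66.3 kcal/mol in electronic energy.

What follows from these figures for the amino- and hydroxy-substituted ring at hand? Here the class card's estimate of 84.4 kcal/mol for the barrier in electronic energy above the minimum at the reactant end of the path at ωB97M-V/def2-TZVP//B3LYP-D3(BJ)/def2-SVP in the gas phase, made without this reaction, came out 2.3 kcal/mol too high. The estimate is a statistic and not a calculation of this molecule. The molecule's own path has an 82.1 kcal/mol barrier in electronic energy above the minimum at the reactant end of the path at ωB97M-V/def2-TZVP//B3LYP-D3(BJ)/def2-SVP in the gas phase. Between its two end points lies a reaction energy of 67.1 kcal/mol in electronic energy between the minima at the two ends of the path at ωB97M-V/def2-TZVP//B3LYP-D3(BJ)/def2-SVP in the gas phase. As to the place of the saddle point along the path, the transition state is central.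

The remaining question concerns geometry: how far apart are C8 and C1 at the saddle point? Across the class one finds a median C8-C1 length of 1.88 Å at the transition states of the class and a 90th-percentile C8-C1 length of 1.94 Å. For the present reaction, the class card's estimate of 1.89 Å for C8-C1 at the transition state, made without this reaction, came out 0.05 Å too long. The optimised saddle point of this molecule shows a C8-C1 distance of 1.84 Å at the transition state.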